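At the reactant end of the path stands `C[C@H](OC(C)(C)C)[CH:1]=[O+:7][BH3-:5]`. Boron B5 carries three hydrogens, H5 among them, and a bond to oxygen O7; the formal charges are minus on B5 and plus on O7. O7 is joined by a double bond to C1, which holds one hydrogen and the neighbouring stereocentre. That stereocentre carries a methyl group and a tert-butoxy group. The whole change as drawn is `C[C@H](OC(C)(C)C)[CH:1]=[O+:7][BH3-:5]>>C[C@H](OC(C)(C)C)[CH2:1][O:7][BH2:5]`. The step drawn here, read from left to right, is a hydride shift from boron to carbon in the Lewis adduct of a borane and a carbonyl compound.

Reading the two sides of the arrow against each other, H5-C1 forms and B5-H5 breaks. C1-O7 drops to a single bond. On the right-hand side, C1 holds two hydrogens, O7 has two bonds, B5 has three bonds, and the formal charges are gone. Nothing breaks at O7: it stays bonded to C1 and to B5 on both sides of the arrow. B5 keeps its two other hydrogens, and the stereocentre is drawn alike on both sides. Only H5 changes partners.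

What the drawing leaves open is where along the path the transition state lies, how high it stands, and how far the two bonds at H5 have changed there. The answers rest on one convention. The level is B3LYP-D3(BJ)/def2-SVP in the gas phase and the energies are given in electronic energy, unless something else is named; a barrier is counted from the minimum at the reactant end of the path. By bond order is meant the Wiberg bond order in the IAO basis, by charge the IAO charge.

Where does the transition state lie? The transition state comes at 11% of the stretch of the path in which the bonds change. The atom to look at is H5, with its old partner B5 and its new partner C1. 11% into the stretch of the path in which the bonds change, the electronic energy at B3LYP-D3(BJ)/def2-SVP in the gas phase stands at 15.3 kcal/mol above the minimum at the reactant end of the path; H5-C1 is 2.06 Å long (bond order 0.07), B5-H5 is 1.24 Å long (0.86).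

How high is that climb? The calculation gives a barrier in electronic energy above the minimum at the reactant end of the path at B3LYP-D3(BJ)/def2-SVP in the gas phase that comes to 15.3 kcal/mol. Beside it stands a barrier in electronic energy above the minimum at the reactant end of the path at ωB97M-V/def2-TZVP//B3LYP-D3(BJ)/def2-SVP in the gas phase that comes to 14.0 kcal/mol.

How far have the two bonds at H5 changed in bond order at the transition state? The two forming and breaking bonds have made 10% of their change in bond order at the transition state, on average: by that measure (under 40% early, over 60% late) it is early; where it lies on the way, in per cent of the stretch, is another measure. Along the path the bonds change in one stage.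

On the product side of the transition state the atom to look at is again H5, with B5 and C1. 98% into the stretch of the path in which the bonds change, the electronic energy at B3LYP-D3(BJ)/def2-SVP in the gas phase stands at 16.2 kcal/mol below the minimum at the reactant end of the path; H5-C1 is 1.12 Å long (bond order 0.88), B5-H5 is 2.01 Å long (0.04). The point at 98% of that stretch is not the path's end: its energy stands 22.3 kcal/mol above the minimum at the product end of the path. The step has a reaction energy of -38.5 kcal/mol in electronic energy between the minima at the two ends of the path at B3LYP-D3(BJ)/def2-SVP in the gas phase.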